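`O[C:6]1=[CH:2]N=[CH:9][CH2:3]1`

Let us put the bonds on the board. C2-C9 forms, and C3-C9 breaks. Those are the two events that the drawing demands, and two neighbours adjust around them: C3-C6 rises to a double bond, and C6-C2 drops to a single bond.

We start from `O[C:6]1=[CH:2]N=[CH:9][CH2:3]1`, a ring of five atoms that carries a hydroxyl group on C6. In that ring C6 is joined to C2 and to C3, the nitrogen sits between C2 and C9, and C9 is joined to C3. We arrive at `O[C:6]([CH:2]1N=[CH:9]1)=[CH2:3]`. There C2, the nitrogen and C9 make a ring of three atoms, and C3 has become a terminal methylene carbon on C6, outside any ring. So C9 hands over its partner: it lets go of C3 and takes C2. At the saddle point the reacting atoms C2, C6, C3 and C9 form a ring of four atoms.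

The saddle point and the minima on both sides of it were optimised at B3LYP-D3(BJ)/def2-SVP in the gas phase. Every other level we discuss is a single point on those structures.

Now the questions. How high is this barrier? How much of it belongs to the dispersion term? And what does the number become when we take the same structures to another level?

We need a convention for the energies: unless something else is named, an energy here is an electronic energy at B3LYP-D3(BJ)/def2-SVP in the gas phase, and a barrier is counted from the minimum at the reactant end of the path.

We begin with the dispersion term, staying with the basis set of the geometry. At B3LYP-D3(BJ)/def2-SVP, in electronic energy, the D3(BJ) dispersion term moves the barrier, counted from the minimum at the reactant end of the path, by 0.6 kcal/mol, which counts as about the same.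

Then we move on to the levels with the other basis set, one after another. For the next one, going from B3LYP-D3(BJ)/def2-SVP to M06-2X/def2-TZVP//B3LYP-D3(BJ)/def2-SVP, in electronic energy in the gas phase, lowers the barrier, counted from the minimum at the reactant end of the path, by 1.9 kcal/mol. For the remaining one, going from B3LYP-D3(BJ)/def2-SVP to ωB97M-V/def2-TZVP//B3LYP-D3(BJ)/def2-SVP, in electronic energy in the gas phase, moves the barrier, counted from the minimum at the reactant end of the path, by 0.4 kcal/mol, which counts as about the same.

With the shifts on the board we write the barriers themselves beside them, in the same order of levels. In the calculation, keeping the structures of the saddle point and of the minima on both sides as B3LYP-D3(BJ)/def2-SVP gave them, the barrier in electronic energy above the minimum at the reactant end of the path in the gas phase is 91.2 kcal/mol at B3LYP-D3(BJ)/def2-SVP, 90.6 kcal/mol at B3LYP/def2-SVP, 89.3 kcal/mol at M06-2X/def2-TZVP and 90.8 kcal/mol at ωB97M-V/def2-TZVP.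

What about the two ends of the path, the ring of five atoms against the ring of three with its methylene group? At the geometry's own level we find a reaction energy in electronic energy between the minima at the two ends of the path at B3LYP-D3(BJ)/def2-SVP in the gas phase that comes to 36.6 kcal/mol. Leaving the dispersion term out, we have a reaction energy in electronic energy between the minima at the two ends of the path at B3LYP/def2-SVP//B3LYP-D3(BJ)/def2-SVP in the gas phase that comes to 36.2 kcal/mol. The third entry is a reaction energy in electronic energy between the minima at the two ends of the path at M06-2X/def2-TZVP//B3LYP-D3(BJ)/def2-SVP in the gas phase that comes to 32.2 kcal/mol. The fourth entry in that column is a reaction energy in electronic energy between the minima at the two ends of the path at ωB97M-V/def2-TZVP//B3LYP-D3(BJ)/def2-SVP in the gas phase that comes to 34.8 kcal/mol.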